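`O=C/[O+:6]=[C-:4]\[CH2:9][CH:1]=O`

A formyl group sits on O6, and a second formyl group, with C1 as its carbon, sits on the methylene carbon C9, which is joined to C4 in the reaction `O=C/[O+:6]=[C-:4]\[CH2:9][CH:1]=O>>O=C[O:6][C:4]([CH:1]=O)=[CH2:9]`. The steps of one class all share one pattern of changing bonds between the same elements; in this step a carbon-carbon bond forms, a carbon-carbon bond breaks, a carbon-carbon single bond becomes a double bond and a carbon-oxygen double bond becomes a single bond; the members are steps that start from one molecule, taken from a public data set and computed anew. For the class it counts which bonds change and which of them share an atom, nothing else in the molecule; no member has more than 10 non-hydrogen atoms. The reactant is an open chain of seven non-hydrogen atoms. O6 carries a formal positive charge and is doubly bonded to C4, which carries a formal negative charge and has O6 and C9 as its two bonded neighbours. C9 bears two hydrogens and is singly bonded to C4 and to C1. C1 is an aldehyde carbon, with one hydrogen and a doubly bonded oxygen. This aldehyde group is the group that migrates: C1-C9 breaks and C4-C1 forms, which carries C1 with its oxygen and hydrogen from C9 to the neighbouring C4. In the same step C4-O6 drops to a single bond and C4-C9 rises to a double bond. At the saddle point C1, C4 and C9 form a three-membered ring, and O6 lies outside it. The product has no formal charges: C4 now bears the aldehyde group, the formyloxy oxygen O6 and a double bond to C9, which ends as a terminal methylene group. The geometries come from B3LYP-D3(BJ)/def2-SVP; the barriers, electronic energies in the gas phase, count from the minimum at the reactant end of the path. From B3LYP-D3(BJ)/def2-SVP to ωB97M-V/def2-TZVP this step's barrier goes from 11.6 kcal/mol to 13.7 kcal/mol: by +2.1 kcal/mol. That move has a median of +2.4 kcal/mol in its class (62 steps computed alike) and runs from +0.4 kcal/mol to +3.7 kcal/mol in eight of ten: this step lies inside that span. The barrier at B3LYP-D3(BJ)/def2-SVP with the class's median added came within 2.0 kcal/mol of the barrier at ωB97M-V/def2-TZVP in eight of ten or more of these steps: allow for as much on a next step of the class. With nothing added this step's barriers at B3LYP-D3(BJ)/def2-SVP and at ωB97M-V/def2-TZVP lie 2.1 kcal/mol apart; the sum with the median, 14.0 kcal/mol, is 0.3 kcal/mol off, within the allowance. The 62 steps counted include this step.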